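`O=[C:2](O)[OH:6].C=[CH:1]C`

On C2 of `O=[C:2](O)[OH:6]` sit three oxygen atoms: one doubly bonded, one in a hydroxyl group, and O6, the oxygen of a second hydroxyl group. On C1 of `C=[CH:1]C` sit H1, a methyl group and a doubly bonded methylene end. The step is drawn as `O=[C:2](O)[OH:6].C=[CH:1]C>>C=[C:1](C)[C:2](=O)O.[OH2:6]`. C1-C2 forms and H1-O6 forms; C1-H1 breaks and C2-O6 breaks. C1 keeps its methyl group and its methylene end and now bears the carboxyl group built on C2, while H1 and O6 end as `O`.

The saddle point of this step and the minima on both sides were optimised at B3LYP-D3(BJ)/def2-SVP in gas phase, and at the saddle point the reacting atoms C1, C2, O6 and H1 form a ring of four atoms. Every other level named below is a single point on those geometries. How high does this saddle point stand above the separated molecules, how large is the energy of reaction, and how far do these numbers differ from level to level?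

Unless something else is named, an energy here is an electronic energy at B3LYP-D3(BJ)/def2-SVP in the gas phase, and a barrier is counted from the separated molecules. For the step as optimised, the calculation finds a barrier in electronic energy above the separated molecules at B3LYP-D3(BJ)/def2-SVP in the gas phase that comes to 74.1 kcal/mol. A first single point yields a barrier in electronic energy above the separated molecules at B3LYP/def2-SVP//B3LYP-D3(BJ)/def2-SVP in the gas phase that comes to 78.7 kcal/mol. The second gives a barrier in electronic energy above the separated molecules at M06-2X/def2-TZVP//B3LYP-D3(BJ)/def2-SVP in the gas phase that comes to 79.4 kcal/mol. The third brings a barrier in electronic energy above the separated molecules at ωB97M-V/def2-TZVP//B3LYP-D3(BJ)/def2-SVP in the gas phase that comes to 78.8 kcal/mol.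

Next come the two sides of the reaction as separate molecules. The step carries a reaction energy of 5.6 kcal/mol in electronic energy between the separate, relaxed molecules of the two sides at B3LYP-D3(BJ)/def2-SVP in the gas phase. Single-point work then supplies a reaction energy of 7.7 kcal/mol in electronic energy between the separate, relaxed molecules of the two sides at B3LYP/def2-SVP//B3LYP-D3(BJ)/def2-SVP in the gas phase. After that comes a reaction energy of 2.7 kcal/mol in electronic energy between the separate, relaxed molecules of the two sides at M06-2X/def2-TZVP//B3LYP-D3(BJ)/def2-SVP in the gas phase, and the last entry is a reaction energy of 2.4 kcal/mol in electronic energy between the separate, relaxed molecules of the two sides at ωB97M-V/def2-TZVP//B3LYP-D3(BJ)/def2-SVP in the gas phase.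

What remains is the distance between each barrier and the one at the level of the geometry, taken in the same order of levels. Going from B3LYP-D3(BJ)/def2-SVP to B3LYP/def2-SVP//B3LYP-D3(BJ)/def2-SVP, in electronic energy in the gas phase, raises the barrier, counted from the separated molecules, by 4.7 kcal/mol. For the next level, going from B3LYP-D3(BJ)/def2-SVP to M06-2X/def2-TZVP//B3LYP-D3(BJ)/def2-SVP, in electronic energy in the gas phase, raises the barrier, counted from the separated molecules, by 5.4 kcal/mol. Finally, going from B3LYP-D3(BJ)/def2-SVP to ωB97M-V/def2-TZVP//B3LYP-D3(BJ)/def2-SVP, in electronic energy in the gas phase, raises the barrier, counted from the separated molecules, by 4.7 kcal/mol.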